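`CO[C:4]1=[C:6](C(F)(F)F)[CH2:7][O:8][C:3](=O)[CH2:5]1`

C5-C3 and C7-O8 are the two bonds that have to break in this step: `CO[C:4]1=[C:6](C(F)(F)F)[CH2:7][O:8][C:3](=O)[CH2:5]1>>CO[C:4]([C:6](C(F)(F)F)=[CH2:7])=[CH2:5].O=[C:3]=[O:8]`. As drawn, from left to right, this step is a retro-hetero-Diels-Alder loss of carbon dioxide from a 3,6-dihydro-2-pyranone to a diene. The starting material `CO[C:4]1=[C:6](C(F)(F)F)[CH2:7][O:8][C:3](=O)[CH2:5]1` is a six-membered ring with one oxygen in it. Going round from the ring oxygen O8: C3 carries the carbonyl oxygen, C5 is a methylene, C4 carries the methoxy group and is double-bonded to C6, C6 carries the trifluoromethyl group, and C7 is the second methylene, which closes back to O8.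

The step takes one molecule and gives two, with no second reagent on the drawing. Cut C5-C3 and C7-O8 and the ring comes apart. C3 leaves with O8 and its carbonyl oxygen as `O=[C:3]=[O:8]`, and the four carbons C5, C4, C6 and C7 stay behind in the diene `[CH2:5]=[C:4](OC)[C:6](=[CH2:7])C(F)(F)F`, which keeps the methoxy group on C4 and the trifluoromethyl group on C6. Every bond that gets made is a double bond grown out of a bond already there: C5-C4 rises to a double bond, C6-C7 rises to a double bond, and O8-C3 rises to a double bond. C4-C6, the one double bond of the ring, drops to a single bond.

Two things are open for anyone who wants this diene from this ring. How high is the top of the path, and where on the path does the transition state lie? And do C5-C3 and C7-O8 break together or one after the other?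

For the energies along the way, barriers are counted from the minimum at the reactant end of the path; unless something else is named they are given in electronic energy, in the gas phase, at B3LYP-D3(BJ)/def2-SVP. For the bonds, the charges are IAO charges and the bond orders are of Wiberg's kind, in the IAO basis.

The two bonds to watch in the ring are C5-C3 and C7-O8. On the way up, at 27% of the stretch of the path in which the bonds change the electronic energy at B3LYP-D3(BJ)/def2-SVP in the gas phase is 25.2 kcal/mol above the minimum at the reactant end of the path, with C5-C3 at 1.58 Å (bond order 0.86), C7-O8 at 1.92 Å (0.58).

Now the top. Where does the transition state lie? The transition state lies at 48% of the stretch of the path in which the bonds change, and judged by how far the bond changes have come, the transition state is central. What do the two ring bonds look like up there? At 48% of the stretch of the path in which the bonds change the electronic energy at B3LYP-D3(BJ)/def2-SVP in the gas phase is 30.4 kcal/mol above the minimum at the reactant end of the path, with C5-C3 at 1.71 Å (bond order 0.69), C7-O8 at 2.19 Å (0.27). The height of that pass comes out as a barrier of 30.4 kcal/mol in electronic energy above the minimum at the reactant end of the path at B3LYP-D3(BJ)/def2-SVP in the gas phase. Beside it stands a barrier of 34.2 kcal/mol in electronic energy above the minimum at the reactant end of the path at ωB97M-V/def2-TZVP//B3LYP-D3(BJ)/def2-SVP in the gas phase.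

Next comes the matter of sequence. Does the path pause anywhere on the way through? The path has a single stage. And does one of the two ring bonds run ahead of the other? At the transition state, C5-C3 is less advanced than C7-O8. Along the path C5-C3 lags behind C7-O8. In the calculation, C7-O8 reaches half of its change at 35% of the stretch of the path in which the bonds change, and C5-C3 reaches half of its change at 64% of that stretch.

Over the top, the thing to look at is what remains of the two ring bonds. On that side of the pass, at 97% of the stretch of the path in which the bonds change the electronic energy at B3LYP-D3(BJ)/def2-SVP in the gas phase is 11.3 kcal/mol above the minimum at the reactant end of the path, with C5-C3 at 2.34 Å (bond order 0.10), C7-O8 at 2.57 Å (0.02). The point at 97% of that stretch is not the path's end: its energy stands 15.3 kcal/mol above the minimum at the product end of the path. The calculation gives a -4.0 kcal/mol reaction energy in electronic energy between the minima at the two ends of the path at B3LYP-D3(BJ)/def2-SVP in the gas phase.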